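How many ways can this dipole add to this alkene, and how high is the barrier on each?

Start from the drawings. The dipole is `CC(=O)[N-:9][N+:8](C)=[CH2:2]`. C2 is a methylene end, double-bonded to N8. N8 carries a methyl group and the formal positive charge, and N9 carries the formal negative charge and an acetyl group. The alkene is `C/[CH:7]=[CH:5]\OC(F)(F)F`. C7 carries a methyl group and C5 carries the trifluoromethoxy group. C2 and N9 are the two atoms that attach to the alkene. The product is a five-membered ring. N9 and N8 stay bonded in it, the acetyl group stays on N9 and the methyl group stays on N8. Whatever the orientation, C2-N8 drops to a single bond and C7-C5 drops to a single bond.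

The fork begins with the two alkene carbons, which carry different groups. One orientation is `CC(=O)[N-:9][N+:8](C)=[CH2:2].C/[CH:7]=[CH:5]\OC(F)(F)F>>CC(=O)[N:9]1[N:8](C)[CH2:2][C@H:7](C)[C@@H:5]1OC(F)(F)F`. Here C2-C7 forms and N9-C5 forms, and its paths go by the name methyl-bearing carbon at carbon. The other orientation is `CC(=O)[N-:9][N+:8](C)=[CH2:2].C/[CH:7]=[CH:5]\OC(F)(F)F>>CC(=O)[N:9]1[N:8](C)[CH2:2][C@H:5](OC(F)(F)F)[C@@H:7]1C`. Here C2-C5 forms and N9-C7 forms, and its paths go by the name methyl-bearing carbon at nitrogen. Each orientation then goes by two further names, exo and endo, with the same new bonds in both. The shape of the transition state separates them, and the products are drawn as `CC(=O)N1[C@@H](OC(F)(F)F)[C@@H](C)CN1C` for exo and `CC(=O)N1[C@H](OC(F)(F)F)[C@H](C)CN1C` for endo at carbon, `CC(=O)N1[C@@H](C)[C@@H](OC(F)(F)F)CN1C` for exo and `CC(=O)N1[C@H](C)[C@H](OC(F)(F)F)CN1C` for endo at nitrogen. Within each orientation these drawings are mirror images, and the hand drawn is arbitrary, since each path gives both enantiomers.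

That gives four paths from one pair of molecules. How far have the new bonds come at each transition state? How high is each barrier? Do the four barriers separate, or do some stand too close to tell apart?

Charges are IAO charges and bond orders are Wiberg bond orders in the IAO basis, at B3LYP-D3(BJ)/def2-SVP. Unless something else is named, an energy here is an electronic energy at ωB97M-V/def2-TZVP on geometries from B3LYP-D3(BJ)/def2-SVP in the gas phase and a barrier is counted from the separated molecules.

Take the exo form with C2-C7 and N9-C5: on average the two forming bonds stand at 34% of their change in bond order at the transition state of the exo methyl-bearing carbon at carbon path, with a synchronicity of 0.70 at the transition state of the exo methyl-bearing carbon at carbon path. This path has a barrier of 12.5 kcal/mol in electronic energy above the separated molecules at ωB97M-V/def2-TZVP//B3LYP-D3(BJ)/def2-SVP in the gas phase on the exo methyl-bearing carbon at carbon path.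

The exo form with C2-C5 and N9-C7 comes next: on average the two forming bonds stand at 33% of their change in bond order at the transition state of the exo methyl-bearing carbon at nitrogen path, with a synchronicity of 0.88 at the transition state of the exo methyl-bearing carbon at nitrogen path. This path shows a barrier of 13.5 kcal/mol in electronic energy above the separated molecules at ωB97M-V/def2-TZVP//B3LYP-D3(BJ)/def2-SVP in the gas phase on the exo methyl-bearing carbon at nitrogen path.

Now the endo form with C2-C5 and N9-C7: on average the two forming bonds stand at 34% of their change in bond order at the transition state of the endo methyl-bearing carbon at nitrogen path, with a synchronicity of 0.77 at the transition state of the endo methyl-bearing carbon at nitrogen path. This path has a barrier of 12.3 kcal/mol in electronic energy above the separated molecules at ωB97M-V/def2-TZVP//B3LYP-D3(BJ)/def2-SVP in the gas phase on the endo methyl-bearing carbon at nitrogen path.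

The endo form with C2-C7 and N9-C5 remains: on average the two forming bonds stand at 33% of their change in bond order at the transition state of the endo methyl-bearing carbon at carbon path, with a synchronicity of 0.74 at the transition state of the endo methyl-bearing carbon at carbon path. This path comes to a barrier of 12.9 kcal/mol in electronic energy above the separated molecules at ωB97M-V/def2-TZVP//B3LYP-D3(BJ)/def2-SVP in the gas phase on the endo methyl-bearing carbon at carbon path.

Where along the path do these saddle points stand? The transition state is early in all four paths.

Put the barriers side by side. The barrier in electronic energy above the separated molecules at ωB97M-V/def2-TZVP//B3LYP-D3(BJ)/def2-SVP in the gas phase of the exo methyl-bearing carbon at carbon path and that of the endo methyl-bearing carbon at nitrogen path lie 0.2 kcal/mol apart, which counts as about the same. The endo methyl-bearing carbon at nitrogen path and the exo methyl-bearing carbon at carbon path lie too close to name a winner. Within the orientation at nitrogen, the barrier in electronic energy above the separated molecules at ωB97M-V/def2-TZVP//B3LYP-D3(BJ)/def2-SVP in the gas phase on the endo methyl-bearing carbon at nitrogen path, 12.3 kcal/mol, is lower than that on the exo methyl-bearing carbon at nitrogen path, 13.5 kcal/mol. Within the endo form, the barrier in electronic energy above the separated molecules at ωB97M-V/def2-TZVP//B3LYP-D3(BJ)/def2-SVP in the gas phase on the endo methyl-bearing carbon at carbon path, 12.9 kcal/mol, and that on the endo methyl-bearing carbon at nitrogen path, 12.3 kcal/mol, are about the same. The four barriers have a range of 1.2 kcal/mol between the lowest and the highest value of the barrier in electronic energy above the separated molecules at ωB97M-V/def2-TZVP//B3LYP-D3(BJ)/def2-SVP in the gas phase in the series.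

What sets the transition states apart? Which of the two new bonds has come further where the methyl-bearing carbon meets carbon? In the calculation, at the transition state of the endo methyl-bearing carbon at carbon path, C2-C7 is further along than N9-C5, and C2-C7 is further along than N9-C5 at the transition state of the exo methyl-bearing carbon at carbon path.

And the charges on the alkene carbons? The exo form at carbon shows C7 with a charge of -0.16 e at the transition state of the exo methyl-bearing carbon at carbon path and C5 with a charge of 0.04 e. The exo form at nitrogen shows C7 with a charge of -0.08 e at the transition state of the exo methyl-bearing carbon at nitrogen path and C5 with a charge of -0.02 e.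

And the products, once the rings are closed? The computed values run in rising order of the reaction energy in electronic energy between the separate, relaxed molecules of the two sides at ωB97M-V/def2-TZVP//B3LYP-D3(BJ)/def2-SVP in the gas phase: the endo methyl-bearing carbon at carbon path, -51.9 kcal/mol, and the exo methyl-bearing carbon at carbon path, -51.9 kcal/mol, about the same; the endo methyl-bearing carbon at nitrogen path, -46.8 kcal/mol, and the exo methyl-bearing carbon at nitrogen path, -46.8 kcal/mol, about the same.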